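Let us look at what sits around the reacting atoms in `c1(OCc2ccccc2)ccc([C@@H]2OC(=O)[C:7](C2)=[CH2:1])cc1.C[CH:2]C>>[C:7]1(C(=O)O[C@@H](c2ccc(OCc3ccccc3)cc2)C1)[CH2:1][CH:2](C)C`. C1 is an unsubstituted methylene carbon, double-bonded to C7. C7 is a ring atom of a five-membered lactone, bonded to the carbonyl carbon and to a ring methylene. C2 is the radical carbon of the isopropyl radical, and it carries two methyl groups. In kind, the step is an attack of a carbon radical on the unsubstituted end of an alkene that bears a carbonyl group. One bond forms, C1-C2. C1-C7 becomes a single bond, and the product is drawn with its unpaired electron on C7.

What would we expect from these structures? The forecaster reasoned that two methyl groups made the radical electron-rich and nucleophilic. It judged the alkene an acrylate-type acceptor with a low empty orbital. Polar donation from the radical into the alkene should stabilise the transition state. The forecaster argued that a new sigma bond replacing a pi bond would make the step strongly exothermic. It expected an early transition state with a long C1-C2 bond. The forecaster assumed that dispersion contact between the partners would be partly given up at the saddle point. That loss should raise the barrier.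

Now the geometry. We begin with the double bond, which has C1-C7 measuring 1.32 Å at the reactant end. The transition state shows C1-C2 measuring 2.36 Å at the transition state and a C1-C7 distance of 1.35 Å in the transition state. The guess of 2.32 Å for C1-C2 turned out 0.04 Å too short. The product has C1-C2 at 1.55 Å at the product end of the path and a C1-C7 distance of 1.48 Å at the product end of the path.

How high is the climb? Barriers start from the partners' complex, in gas-phase electronic energy. The origin of both geometries and energies is OrbMol v2, which is a neural network potential. The computation shows a 3.5 kcal/mol barrier. The blind guess of 7.0 kcal/mol for the barrier turned out 3.5 kcal/mol too high. The step as a whole comes with a reaction energy of -28.9 kcal/mol from one end of the path to the other. One conformer and arrangement of the partners was followed, and a lower one is not ruled out. The potential imitates ωB97M-V/def2-TZVPD.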